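The reactant is drawn as `CC(C)(C)[C@H:9]([CH:3]=[CH2:7])[N+:5](C)(C)[O-:2]`. C9 carries a tert-butyl group and one hydrogen, and it is bonded to N5 and to C3. N5 bears two methyl groups and O2, with a formal positive charge on N5 and a formal negative charge on O2. C3 is the inner carbon of a vinyl group, and C7 is its methylene end, carrying two hydrogens.

What happens to these atoms? The reaction as drawn is `CC(C)(C)[C@H:9]([CH:3]=[CH2:7])[N+:5](C)(C)[O-:2]>>CC(C)(C)/[CH:9]=[CH:3]/[CH2:7][O:2][N:5](C)C`. The carbon-oxygen bond C7-O2 forms and C9-N5 breaks. C7-C3 drops to a single bond, and C3-C9 rises to a double bond. In the product, O2 stands between C7 and N5, N5 keeps its two methyl groups, and the tert-butyl group stays on C9.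

Two paths start from this one reactant, and the same bonds change on both. Each goes by the name of its product: the E-alkene `CN(C)OC/C=C/C(C)(C)C` on one path, the Z-alkene `CN(C)OC/C=C\C(C)(C)C` on the other.

What should tell the two apart? The forecaster reasoned that on the way to the E-alkene the tert-butyl group would point outward into open space. The forecaster reasoned that on the way to the Z-alkene the group would be pushed inward toward the two methyl groups on N5 and toward O2. The forecaster judged that the inward position would carry a severe penalty for a group of this size. The forecaster argued that this choice would be the only significant term. The forecaster expected that the E-alkene path would have the lower barrier, and it guessed a size for the gap.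

The setting, unless another is named: electronic energy, ωB97M-V/def2-TZVP//B3LYP-D3(BJ)/def2-SVP, the gas phase, with a barrier measured from the reactant at its lowest located minimum. Now the two barriers. The blind forecast that the E-alkene path would have the lower barrier holds: the barrier in electronic energy above the reactant at its lowest located minimum at ωB97M-V/def2-TZVP//B3LYP-D3(BJ)/def2-SVP in the gas phase on the Z-alkene path, 26.8 kcal/mol, is higher than that on the E-alkene path, 16.0 kcal/mol. The blind forecast of 4.0 kcal/mol for the gap by which the E-alkene path would lie below the other, both barriers taken in electronic energy above the reactant at its lowest located minimum at ωB97M-V/def2-TZVP//B3LYP-D3(BJ)/def2-SVP in the gas phase, came out 6.8 kcal/mol too small.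

How far apart do the two saddle points stand? The barrier in electronic energy above the reactant at its lowest located minimum at ωB97M-V/def2-TZVP//B3LYP-D3(BJ)/def2-SVP in the gas phase of the Z-alkene path lies 10.8 kcal/mol above that of the E-alkene path. The E-alkene path is favoured over the Z-alkene path, of the paths computed. There is a second pair of barriers to set beside these. The barrier in electronic energy above the reactant at its lowest located minimum at B3LYP-D3(BJ)/def2-SVP in the gas phase on the E-alkene path, 9.6 kcal/mol, is lower than that on the Z-alkene path, 16.2 kcal/mol.

Where do the two paths end? The reaction energy in electronic energy between the reactant and the product, each at its lowest located minimum at ωB97M-V/def2-TZVP//B3LYP-D3(BJ)/def2-SVP in the gas phase on the Z-alkene path, -15.7 kcal/mol, is higher than that on the E-alkene path, -19.6 kcal/mol.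

Next come the transition states themselves. By bond order is meant the Wiberg bond order in the IAO basis, by charge the IAO charge, at B3LYP-D3(BJ)/def2-SVP. How far have the changing bonds come on each path? On average the two forming and breaking bonds stand at 24% of their change in bond order at the E-alkene transition state, and on average the two forming and breaking bonds stand at 41% of their change in bond order at the Z-alkene transition state. In terms of position along the path, the E-alkene transition state is early, and the Z-alkene transition state is central.

Which of the two bonds has moved further on each path? C9-N5 is further along than C7-O2 at the E-alkene transition state. In the other structure, at the Z-alkene transition state, C7-O2 is less advanced than C9-N5. The balance between the two bonds has a figure of its own. The synchronicity at the E-alkene transition state, 0.46, is smaller than that at the Z-alkene transition state, 0.56.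

Now the charges at the two transition states. The two paths are about the same in the charge on C7 and the charge on C9, all at the transition state. That leaves N5 and O2. The charge on N5 at the Z-alkene transition state, 0.16 e, is more negative than that at the E-alkene transition state, 0.23 e. The charge on O2 at the Z-alkene transition state, -0.49 e, is more positive than that at the E-alkene transition state, -0.56 e.

Does the charge on O2 at the transition state go along with the barrier in this pair?

In this pair the lower barrier in electronic energy above the reactant at its lowest located minimum at ωB97M-V/def2-TZVP//B3LYP-D3(BJ)/def2-SVP in the gas phase goes with the more negative charge on O2 at the transition state.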